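Start with what sits on the reacting atoms, as drawn: `[CH3:9][OH:8].COC[N:6]=[CH2:1]>>[CH2:9]=[O:8].COC[NH:6][CH3:1]`. The imine nitrogen N6 carries a methoxymethyl group, whose methylene carbon stands between N6 and the ether oxygen. N6 is doubly bonded to C1, a methylene end with two hydrogens and no substituent. The other molecule is methanol, the smallest alcohol: its carbon C9 bears three hydrogens and an oxygen, O8, which bears one hydrogen. Methanol hands two hydrogens across to the imine. H9 moves from C9 to C1: the H9-C9 bond breaks and the H9-C1 bond forms. H8 moves from O8 to N6: the O8-H8 bond breaks and the H8-N6 bond forms. C9-O8 rises to a double bond in the formaldehyde that leaves, and C1-N6 drops to a single bond in the amine, with C1 now a methyl carbon and N6 bearing the former H8.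

For this reaction's class there is a card (a summary in numbers, counted over reactions of one class), made from 54 reactions that we computed ourselves; as drawn, each is an uncatalysed transfer of two hydrogens from an alcohol to an imine; all of them pair an alkanol, a primary alcohol, or a secondary alcohol with a methyl group on the carbinol carbon, with an imine of formaldehyde, an N-methyl aldimine of another aldehyde or an imine of acetone; in all they have 7 to 11 non-hydrogen atoms. At ωB97M-V/def2-TZVP//B3LYP-D3(BJ)/def2-SVP in the gas phase, all energies are electronic; a barrier counts from the separated molecules. With 29.4 kcal/mol as their median, eight of ten of the card's barriers fall between 28.1 kcal/mol and 31.3 kcal/mol. For a member left out, the estimate by the others' median lies 1.0 kcal/mol from its calculated barrier on the mean; it comes within two kcal/mol for 85% of the members. Left out in its turn, this reaction is given 29.4 kcal/mol. Computed, this reaction's barrier comes to 29.6 kcal/mol. This reaction's barrier falls inside the span of eight of ten of the card's barriers. At 0.2 kcal/mol too low, the estimate's miss is smaller than the card's mean error of 1.0 kcal/mol. At the saddle point, for H9-C1 the card's middle eight tenths run from 1.51 Å to 1.54 Å, the card's estimate is 1.53 Å, the calculated length 1.53 Å; for H8-N6 the card's middle eight tenths run from 1.10 Å to 1.16 Å, the card's estimate is 1.14 Å, the calculated length 1.16 Å; for H9-C9 the card's middle eight tenths run from 1.26 Å to 1.29 Å, the card's estimate is 1.28 Å, the calculated length 1.27 Å; for O8-H8 the card's middle eight tenths run from 1.32 Å to 1.47 Å, the card's estimate is 1.38 Å, the calculated length 1.32 Å.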